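In `Clc1ccccc1[C:9]#[N+:2][O-:8].C[C:6]#[CH:4]>>C[c:6]1[o:8][n:2][c:9](-c2ccccc2Cl)[cH:4]1`, two new bonds have to be made, C9-C4 and O8-C6. C9 carries the chlorinated benzene ring and is joined to N2, which carries O8; C6 carries the methyl group, and C4 carries its hydrogen. Every heavy atom of both reactants stands in the product. C9-N2 and C4-C6 are drawn as triple bonds on the left and as bonds of the new ring on the right, and N2-O8 stands in that ring as well. The ring runs through C9, C4, C6, O8 and N2, so the product holds a ring of five atoms. The step drawn here, read from left to right, is a 1,3-dipolar cycloaddition of a nitrile oxide to an alkyne. At the saddle point, the reacting atoms form a ring of five atoms.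

The saddle point and the minima on both sides were optimised at B3LYP-D3(BJ)/def2-SVP, and every other level named here is a single point on those geometries. Two questions are open. How high does the saddle point lie above the separated molecules? And how far does that number differ from one level to another, with the reaction energy beside it? Energies are given in electronic energy at B3LYP-D3(BJ)/def2-SVP in the gas phase and a barrier is counted from the separated molecules, unless something else is named. For the climb to the saddle point, the calculation gives a barrier of 11.1 kcal/mol in electronic energy above the separated molecules at B3LYP-D3(BJ)/def2-SVP in the gas phase. Across the whole step, from the left of the arrow to the right, there is a reaction energy that comes to -80.7 kcal/mol in electronic energy between the separate, relaxed molecules of the two sides at B3LYP-D3(BJ)/def2-SVP in the gas phase.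

What happens when the functional is exchanged and the basis set stays in place? This single point yields a barrier of 11.3 kcal/mol in electronic energy above the separated molecules at PBE0-D3(BJ)/def2-SVP//B3LYP-D3(BJ)/def2-SVP in the gas phase. For the whole step it yields a reaction energy that comes to -88.5 kcal/mol in electronic energy between the separate, relaxed molecules of the two sides at PBE0-D3(BJ)/def2-SVP//B3LYP-D3(BJ)/def2-SVP in the gas phase. Going from B3LYP-D3(BJ)/def2-SVP to PBE0-D3(BJ)/def2-SVP//B3LYP-D3(BJ)/def2-SVP, in electronic energy in the gas phase, moves the barrier, counted from the separated molecules, by 0.2 kcal/mol: the two values count as about the same.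

The basis set is the next thing to vary, and that functional stays in place. Here the climb comes out as a barrier of 13.0 kcal/mol in electronic energy above the separated molecules at PBE0-D3(BJ)/def2-TZVP//B3LYP-D3(BJ)/def2-SVP in the gas phase. The whole step comes out as a reaction energy that comes to -84.3 kcal/mol in electronic energy between the separate, relaxed molecules of the two sides at PBE0-D3(BJ)/def2-TZVP//B3LYP-D3(BJ)/def2-SVP in the gas phase. Going from B3LYP-D3(BJ)/def2-SVP to PBE0-D3(BJ)/def2-TZVP//B3LYP-D3(BJ)/def2-SVP, in electronic energy in the gas phase, raises the barrier, counted from the separated molecules, by 1.9 kcal/mol.

A third functional enters next, on the basis set just used. For the saddle point, this single point returns a barrier of 15.1 kcal/mol in electronic energy above the separated molecules at ωB97M-V/def2-TZVP//B3LYP-D3(BJ)/def2-SVP in the gas phase. Between the two sides it returns a reaction energy that comes to -84.5 kcal/mol in electronic energy between the separate, relaxed molecules of the two sides at ωB97M-V/def2-TZVP//B3LYP-D3(BJ)/def2-SVP in the gas phase. Going from B3LYP-D3(BJ)/def2-SVP to ωB97M-V/def2-TZVP//B3LYP-D3(BJ)/def2-SVP, in electronic energy in the gas phase, raises the barrier, counted from the separated molecules, by 4.0 kcal/mol.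

The remaining level has a functional and a basis set of its own. The saddle point there stands at a barrier of 16.4 kcal/mol in electronic energy above the separated molecules at M06-2X/6-311+G(d,p)//B3LYP-D3(BJ)/def2-SVP in the gas phase. For the whole step there is a reaction energy that comes to -81.2 kcal/mol in electronic energy between the separate, relaxed molecules of the two sides at M06-2X/6-311+G(d,p)//B3LYP-D3(BJ)/def2-SVP in the gas phase. Going from B3LYP-D3(BJ)/def2-SVP to M06-2X/6-311+G(d,p)//B3LYP-D3(BJ)/def2-SVP, in electronic energy in the gas phase, raises the barrier, counted from the separated molecules, by 5.3 kcal/mol.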